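How high is the barrier of this step, and how far does the number differ from one level of theory to another?

Take the ring of atoms in which the bonds change, and read it from the reaction as drawn: `CC(=O)/[C:7](C)=[S+:3]/[O-:6].CS[CH:8]=[CH2:4]>>CS[C@H:8]1[C@@:7](C)(C(C)=O)[S:3][O:6][CH2:4]1`. The atoms are C7, S3 and O6 on one side and C8 and C4 on the other, and at the saddle point these five reacting atoms form a ring. The step drawn here, read from left to right, is a 1,3-dipolar cycloaddition of a sulfine (a thiocarbonyl oxide) to an alkene. This sulfine has two forms, and this step starts from the one with the larger group on carbon across from the oxygen; its barrier and reaction energy count from that form alone.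

Now look at the partners. In the sulfine `CC(=O)/[C:7](C)=[S+:3]/[O-:6]`, C7 carries a methyl group and an acetyl group and is drawn double-bonded to S3, which bears a formal positive charge. S3 in turn carries O6, which bears a formal negative charge. In the alkene `[CH2:4]=[CH:8]SC`, C8 carries the methylthio group and C4 is the methylene end. Two bonds form, C7-C8 and O6-C4. C7-S3 drops to a single bond, and so does C8-C4. The product `CS[C@@H]1COS[C@]1(C)C(C)=O` has a five-membered ring and no formal charges. The saddle point is the endo one, with the acetyl carbonyl group s-trans to the reacting C7-S3 double bond.

Its geometry and the minima on both sides were optimised at B3LYP-D3(BJ)/def2-SVP in gas phase. Every other level here is a single point on those geometries. How high is the barrier at the level of the geometry? What do the other two levels give, and how far do their numbers lie from the one at the geometry's own level?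

For the numbers, what follows is electronic energy at B3LYP-D3(BJ)/def2-SVP in the gas phase, with each barrier counted from the separated molecules, wherever nothing else is named. For this saddle point the calculation gives a barrier that comes to 10.0 kcal/mol above the separated molecules, in electronic energy at B3LYP-D3(BJ)/def2-SVP in the gas phase. The next level yields a barrier that comes to 23.4 kcal/mol above the separated molecules, in electronic energy at ωB97M-V/def2-TZVP//B3LYP-D3(BJ)/def2-SVP in the gas phase. The remaining single point gives a barrier that comes to 19.3 kcal/mol above the separated molecules, in electronic energy at ωB97X-D/6-311+G(d,p)//B3LYP-D3(BJ)/def2-SVP in the gas phase.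

Now the reaction energies. The geometry's own level has a reaction energy that comes to -37.9 kcal/mol between the separate, relaxed molecules of the two sides, in electronic energy at B3LYP-D3(BJ)/def2-SVP in the gas phase. The next level yields a reaction energy that comes to -31.0 kcal/mol between the separate, relaxed molecules of the two sides, in electronic energy at ωB97M-V/def2-TZVP//B3LYP-D3(BJ)/def2-SVP in the gas phase. The remaining single point gives a reaction energy that comes to -37.1 kcal/mol between the separate, relaxed molecules of the two sides, in electronic energy at ωB97X-D/6-311+G(d,p)//B3LYP-D3(BJ)/def2-SVP in the gas phase.

Last, set each single-point barrier beside the one at the geometry's own level. Going from B3LYP-D3(BJ)/def2-SVP to ωB97M-V/def2-TZVP//B3LYP-D3(BJ)/def2-SVP, in electronic energy in the gas phase, raises the barrier, counted from the separated molecules, by 13.4 kcal/mol. Likewise, going from B3LYP-D3(BJ)/def2-SVP to ωB97X-D/6-311+G(d,p)//B3LYP-D3(BJ)/def2-SVP, in electronic energy in the gas phase, raises the barrier, counted from the separated molecules, by 9.3 kcal/mol.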